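`C[C@@:6](C1OCCO1)([C:3](=[O:5])[O-:1])[N+:2](=O)[O-]`

Notes to self: one saddle point, many numbers called "the barrier". C6 is the centre of the action. It carries a methyl group, the nitro group through N2, the carboxylate carbon C3 and a ring carbon bonded to two oxygens. That ring has five atoms, two of them oxygen. The whole step as drawn: `C[C@@:6](C1OCCO1)([C:3](=[O:5])[O-:1])[N+:2](=O)[O-]>>C[C:6](C1OCCO1)=[N+:2]([O-])[O-].[C:3](=[O:5])=[O:1]`. The step drawn here, read from left to right, is a loss of carbon dioxide from a nitroacetate anion.

Reading across the arrow, C3-C6 breaks. O1-C3 rises to a double bond, C6-N2 rises to a double bond, and the double bond from N2 to oxygen drops to a single bond. Carbon dioxide leaves, and the methyl group, the ring and the nitrogen stay on C6.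

So how high is the barrier for this? And how far does that number move when the kind of energy, the level or the medium changes?

Baseline first. Unless something else is named, an energy here is an electronic energy at ωB97M-V/def2-TZVP on geometries from B3LYP-D3(BJ)/ma-def2-SVP (with p functions on hydrogen) in a conductor-like polarizable continuum model of water and a barrier is counted from the reactant at its lowest located minimum; the geometries were optimised in that medium too. The step has a barrier of 16.1 kcal/mol above the reactant at its lowest located minimum, in electronic energy at ωB97M-V/def2-TZVP//B3LYP-D3(BJ)/ma-def2-SVP (with p functions on hydrogen) in a conductor-like polarizable continuum model of water.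

Now the kinds of energy, one at a time. Zero-point energy is the next stop, and there the step has a barrier of 14.2 kcal/mol above the reactant at its lowest located minimum, in electronic energy with zero-point energy at ωB97M-V/def2-TZVP//B3LYP-D3(BJ)/ma-def2-SVP (with p functions on hydrogen) in a conductor-like polarizable continuum model of water. Enthalpy brings a barrier of 14.5 kcal/mol above the reactant at its lowest located minimum, in enthalpy at ωB97M-V/def2-TZVP//B3LYP-D3(BJ)/ma-def2-SVP (with p functions on hydrogen) in a conductor-like polarizable continuum model of water.

The next quantity is the one that goes into the exponent of a rate constant, with thermal motion counted at a set temperature and pressure. Here the step shows a barrier of 13.4 kcal/mol above the reactant at its lowest located minimum, in free energy (harmonic, 1 atm) at ωB97M-V/def2-TZVP//B3LYP-D3(BJ)/ma-def2-SVP (with p functions on hydrogen) in a conductor-like polarizable continuum model of water. The treatment of the low modes brings a barrier of 13.6 kcal/mol above the reactant at its lowest located minimum, in free energy (low modes after Grimme, 1 atm) at ωB97M-V/def2-TZVP//B3LYP-D3(BJ)/ma-def2-SVP (with p functions on hydrogen) in a conductor-like polarizable continuum model of water. For the other standard state, the harmonic treatment has a barrier of 13.4 kcal/mol above the reactant at its lowest located minimum, in free energy (harmonic, 1 M) at ωB97M-V/def2-TZVP//B3LYP-D3(BJ)/ma-def2-SVP (with p functions on hydrogen) in a conductor-like polarizable continuum model of water. The low-mode treatment there has a barrier of 13.6 kcal/mol above the reactant at its lowest located minimum, in free energy (low modes after Grimme, 1 M) at ωB97M-V/def2-TZVP//B3LYP-D3(BJ)/ma-def2-SVP (with p functions on hydrogen) in a conductor-like polarizable continuum model of water.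

Next, the same structures under other functionals. Keeping the structures of the saddle point and of the minima on both sides as B3LYP-D3(BJ)/ma-def2-SVP (with p functions on hydrogen) gave them, the barrier in electronic energy above the reactant at its lowest located minimum in a conductor-like polarizable continuum model of water is 11.6 kcal/mol at B3LYP-D3(BJ)/ma-def2-SVP (with p functions on hydrogen), 14.8 kcal/mol at M06-2X/def2-TZVP, 13.0 kcal/mol at PBE0-D3(BJ)/def2-TZVP and 16.1 kcal/mol at ωB97M-V/def2-TZVP.

Last comes the medium, with the geometries held. The barrier, counted from the reactant at its lowest located minimum, rises by 6.8 kcal/mol on the way from the gas phase into a conductor-like polarizable continuum model of water, at B3LYP-D3(BJ)/ma-def2-SVP (with p functions on hydrogen), both on the geometries optimised in a conductor-like polarizable continuum model of water, in electronic energy. A second continuum gives this case: the barrier, counted from the reactant at its lowest located minimum, rises by 6.7 kcal/mol on the way from the gas phase into a conductor-like polarizable continuum model of acetonitrile, at B3LYP-D3(BJ)/ma-def2-SVP (with p functions on hydrogen), both on the geometries optimised in a conductor-like polarizable continuum model of water, in electronic energy. A third case: the barrier, counted from the reactant at its lowest located minimum, rises by 6.1 kcal/mol on the way from the gas phase into a conductor-like polarizable continuum model of dichloromethane, at B3LYP-D3(BJ)/ma-def2-SVP (with p functions on hydrogen), both on the geometries optimised in a conductor-like polarizable continuum model of water, in electronic energy.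

Where does the step lead? The path has a reaction energy that comes to 8.2 kcal/mol between the minima at the two ends of the path, in electronic energy at ωB97M-V/def2-TZVP//B3LYP-D3(BJ)/ma-def2-SVP (with p functions on hydrogen) in a conductor-like polarizable continuum model of water. It also has a reaction energy that comes to 5.6 kcal/mol between the minima at the two ends of the path, in electronic energy at B3LYP-D3(BJ)/ma-def2-SVP (with p functions on hydrogen) in a conductor-like polarizable continuum model of water.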